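Student: How high is the barrier in this step, `C1CCn2nc(cc2C1)OCc1ccc[c:4](n1)[Cl:9].c1ccc[n-:3]1>>[Cl-:9].C1c2n(nc(OCc3ccc[c:4](-[n:3]4cccc4)n3)c2)CCC1`, and how long are the two changing bonds at the saddle point?

Tutor: The forecaster thought that the ring nitrogen beside C4 was the only real activating feature, one that could carry the negative charge as it built up. The forecaster judged the pyrrolide a delocalized and fairly stabilized anion, hence a moderate nucleophile. Ion-dipole attraction and contacts with ring hydrogens should bind the two partners, and that should lower the reference energy. Attack on the pyridine ring should cost real energy. The forecaster expected the overall reaction to run downhill because it thought chloride a much more stable anion than pyrrolide. The forecaster expected its barrier to come from balancing these factors.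

For the geometry, the forecaster argued that the exothermic character should make the transition state somewhat early in the loss of chloride. It reasoned that the weak nucleophile would have to come close before charge could flow into the ring. The forecaster pictured a transition state with the attacking nitrogen largely bonded and the carbon-chlorine bond noticeably stretched. It expected the forming bond to be clearly longer than a normal bond between an aryl carbon and nitrogen.

Now look again at what the drawn reaction demands. C4-N3 forms and Cl9-C4 breaks, and the rest of the substrate, with its fused pair of rings, keeps its bonds. The change drawn is an attack by an anionic nucleophile at a halogen-bearing aromatic carbon.

OrbMol v2 (a neural network potential) provided geometries and energies. Throughout, barriers count from the complex of the two partners, as gas-phase electronic energy.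

How high, then? The calculation arrives at a barrier that comes to 21.4 kcal/mol. The blind forecast of 17.0 kcal/mol for the barrier lies 4.4 kcal/mol under the calculated value. The overall balance of the step is a reaction energy of -21.4 kcal/mol between the two end minima, where the products stay together as one complex. Just one starting conformer and arrangement of the partners was followed.

Next come the bonds themselves. GFN2-xTB provided charges and Wiberg bond orders. The two changing bonds show a bond order of 0.42 for C4-N3 in the transition state and a bond order of 0.87 for Cl9-C4.

Take the new bond: the optimised structures give C4-N3 measuring 1.41 Å at the product end and a C4-N3 distance of 1.95 Å at the saddle point. The guess of 1.80 Å for C4-N3 is 0.15 Å shorter than the calculated value.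

For the bond to chlorine, the computation gives Cl9-C4 at 1.76 Å at the start of the path and a Cl9-C4 distance of 1.81 Å in the transition state. The guess of 2.12 Å for Cl9-C4 is 0.31 Å longer than the calculated value. The potential was trained to match ωB97M-V with def2-TZVPD. The energy of the saddle point was lowered by three tenths of a kcal/mol, to match DFT on related steps.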